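In the reaction `CCC(C)=[C:8]=[O:9].CC(C)[CH:2]=[C:7]=O>>CC/C(C)=[C:8]1\[O:9][C:7](=O)[C@@H:2]1C(C)C`, the bonds to be made are C2-C8 and C7-O9, while C2-C7 drops to a single bond and C8-O9 drops to a single bond. The step drawn here, read from left to right, is a [2+2] cycloaddition of two ketenes to a 4-alkylidene beta-lactone (the diketene type). The left side holds two ketenes. In `CCC(C)=[C:8]=[O:9]`, the ketene carbon C8 is doubly bonded to O9 and to an unlabelled carbon that carries an ethyl and a methyl group. In `CC(C)[CH:2]=[C:7]=O`, C2 carries one hydrogen and an isopropyl group and is doubly bonded to the ketene carbon C7, whose other double bond runs to an unlabelled oxygen. The right side holds one molecule, `CC/C(C)=[C:8]1\[O:9][C:7](=O)[C@@H:2]1C(C)C`, which contains a four-membered ring. In this product, C7 is the carbonyl carbon of the lactone, double-bonded to the unlabelled oxygen and singly bonded to O9 and C2. C8 is singly bonded to O9 and C2 and doubly bonded, outside the ring, to the carbon with the ethyl and methyl groups. C2 bears the hydrogen and the isopropyl group and is a stereocentre. The energies are electronic, in the gas phase; by reaction energy is meant the difference between the separate, relaxed molecules of the two sides; the geometries come from B3LYP-D3(BJ)/def2-SVP and stay the same at both levels. At B3LYP-D3(BJ)/def2-SVP this step's reaction energy is -35.0 kcal/mol; at B3LYP-D3(BJ)/def2-TZVP it is -27.9 kcal/mol: the reaction energy shifts by +7.1 kcal/mol. Among the 134 steps counted for this class, the same change of level shifts the reaction energy by +6.4 kcal/mol in the median, by +5.9 kcal/mol to +7.2 kcal/mol in eight of ten; this step, one of those counted, lies inside that span. On a further step of the class, its reaction energy at B3LYP-D3(BJ)/def2-SVP plus 6.4 kcal/mol stands for the one at B3LYP-D3(BJ)/def2-TZVP; 0.8 kcal/mol is the margin, as far as that span reaches from the median; the margin tells how well the one level can stand in for the other in this class, not how accurate either is. For this step the rule yields -35.0 kcal/mol plus 6.4 kcal/mol, that is -28.6 kcal/mol; the value computed at B3LYP-D3(BJ)/def2-TZVP is -27.9 kcal/mol, 0.7 kcal/mol away, inside the margin. For steps of this kind the more reliable ωB97M-V/def2-TZVP puts the reaction energy about 7 kcal/mol lower than B3LYP-D3(BJ)/def2-TZVP does, which would make it about -35 kcal/mol for this step.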